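`C[C@H:5](c1ccco1)[C:1](=O)[CH:3]=[N+:9]=[N-:6]`

The forecaster thought of a concerted Wolff rearrangement, with dinitrogen leaving C3 and C5 migrating from C1 to C3 in one event. It reasoned that no free carbene would form and that the ketene would appear directly.

For my own reference, here is the drawing. The reactant is `C[C@@H:5]([C:1](=O)[CH:3]=[N+:9]=[N-:6])c1ccco1`, and the products are `C[C@@H:5]([CH:3]=[C:1]=O)c1ccco1` and dinitrogen. In the reactant, C1 is the carbonyl carbon, bonded to C5 and to C3. C3 carries the diazo group, with N9 attached to it and N6 at the end. C5 carries a methyl group and a furyl ring. In the ketene, C5 sits on C3 and C1 is the central carbon, still bearing its oxygen. Reading across the arrow, C5-C1 breaks, C3-N9 breaks, C5-C3 forms and C1-C3 rises to a double bond. N9 and N6 leave together as dinitrogen.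

Back to the forecast, starting with the overall shape of the step. The forecaster reasoned that the release of dinitrogen and the formation of the ketene should make the step strongly downhill. It concluded that the transition state should therefore come early. The bond to nitrogen was expected to be substantially loosened, while the migration should have barely begun. C5 was expected to stay close to C1, with that bond only slightly stretched beyond a normal single bond. The new bond to C3 should still be long and only partly developed. For the barrier, the forecaster argued that the methyl group and the furyl ring should stabilize the migrating centre and assist the migration. It judged that a weak carbon-nitrogen bond breaking should keep the barrier down as well.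

Now the calculation, beginning with geometry. The two bonds that must break start out as C3-N9 measuring 1.31 Å at the reactant end of the path and C5-C1 measuring 1.55 Å.

What does the transition state look like around the migrating carbon? The old bond is C5-C1 measuring 1.65 Å at the transition state. The forecast of 1.62 Å for C5-C1 was 0.03 Å too short, which counts as a hit. The new bond at the same point is C5-C3 measuring 2.27 Å. The forecast of 2.25 Å for C5-C3 was 0.02 Å too short, which counts as a hit. For scale, the finished bond is C5-C3 measuring 1.53 Å at the product end of the path. The bond to the leaving nitrogen is C3-N9 measuring 2.05 Å at the transition state.

Next, the energies. Unless something else is named, an energy here is an electronic energy at ωB97M-V/def2-TZVP on geometries from B3LYP-D3(BJ)/def2-SVP in the gas phase, and a barrier is counted from the minimum at the reactant end of the path. Across the whole step the calculation gives a -33.3 kcal/mol reaction energy in electronic energy between the minima at the two ends of the path at ωB97M-V/def2-TZVP//B3LYP-D3(BJ)/def2-SVP in the gas phase. And how high is the climb? It comes out as a barrier of 35.1 kcal/mol in electronic energy above the minimum at the reactant end of the path at ωB97M-V/def2-TZVP//B3LYP-D3(BJ)/def2-SVP in the gas phase. The blind forecast of 27.0 kcal/mol for the barrier in electronic energy above the minimum at the reactant end of the path at ωB97M-V/def2-TZVP//B3LYP-D3(BJ)/def2-SVP in the gas phase was 8.1 kcal/mol too low.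

Then the electrons, which need a convention noted down. Charges are IAO charges and bond orders are Wiberg bond orders in the IAO basis, at B3LYP-D3(BJ)/def2-SVP. The diazo end of the reactant has N9 with a charge of 0.26 e at the reactant end of the path and C3 with a charge of -0.30 e. The transition state has N9 with a charge of 0.04 e at the transition state and C3 with a charge of -0.25 e.

The bond orders at that point are worth keeping as a set. The two breaking bonds stand as C3-N9 with a bond order of 0.29 and C5-C1 with a bond order of 0.71. The forming bond is C5-C3 with a bond order of 0.16. The two bonds that gain order appear as C1-C3 with a bond order of 1.43 and N9-N6 with a bond order of 2.89.

How far has each bond come? C3-N9 has covered 78% of the way to its product bond order. C5-C1 has covered 23% of the way to its product bond order. C5-C3 has covered 16% of the way to its product bond order. On average the three forming and breaking bonds stand at 39% of their change in bond order, with a synchronicity of 0.50 at the transition state. Along the reaction coordinate, along the path C3-N9 changes before C5-C3. Along the path the bonds change in one stage. As for the overall look of the transition state, the blind forecast that the transition state would be early holds: this is an early transition state.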